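The ring in which the bonds change at the saddle point has six atoms, and the reaction as drawn carries the labels of all but the migrating hydrogen: `C[C:5](=[O:6])[O:9][C@H:2](c1cccc(F)c1)[CH3:3]>>C[C:5]([OH:6])=[O:9].Fc1cccc([CH:2]=[CH2:3])c1`. As drawn, from left to right, this step is an ester pyrolysis (syn elimination of an acid from a carboxylic or carbonic ester).

What goes in? The one reactant is an acetate ester, `C[C:5](=[O:6])[O:9][C@@H:2]([CH3:3])c1cccc(F)c1`. Its acetyl carbon C5 carries a methyl group and two oxygens: O6, joined to C5 by a double bond, and O9, joined to C5 by a single bond. O9 links the acetyl group to C2.

What does the alkyl side bear at its reacting atoms? C2 is a stereocentre as drawn, with four different groups on it: O9, one hydrogen, the methyl carbon C3 and a phenyl ring. That ring has a fluorine at the meta position, counted from the ring carbon joined to C2. C3 carries three hydrogens and nothing else besides C2, and H3 is one of those three hydrogens.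

What comes out? Two molecules leave the step. One is acetic acid, `CC(=O)O`, and the other is a styrene with the same meta fluorine, `[CH2:3]=[CH:2]c1cccc(F)c1`. C2 keeps its phenyl ring and its hydrogen, and it is a stereocentre no longer. C3 is now a methylene end with two hydrogens.

Which bonds form and which break? One bond forms, H3-O6, and two bonds break, H3-C3 and C2-O9. H3 passes from carbon to oxygen, and the acetyl group parts from C2 through the cleavage at O9.

Which bonds change their order? C3-C2 rises to a double bond, which gives the vinyl group of the styrene. At the acetyl carbon, O9-C5 rises to a double bond and C5-O6 drops to a single bond. The two oxygens thus exchange their roles: O6, the doubly bonded oxygen of the ester, ends as the hydroxyl oxygen of the acid carrying H3, and O9, the oxygen that linked the ester to C2, ends as the doubly bonded oxygen of the acid.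

Energies are electronic, at B3LYP-D3(BJ)/def2-SVP in the gas phase, counted from the minimum at the reactant end of the path; how far a bond has come means the share made of its change in Wiberg bond order between the path's two ends. This step's barrier is 41.2 kcal/mol and its reaction energy +8.6 kcal/mol. The saddle point has H3-O6 at 1.37 Å (bond order 0.32), H3-C3 at 1.27 Å (bond order 0.53) and C2-O9 at 2.13 Å (bond order 0.28).

On the mean the three forming and breaking bonds have come 51% of their way at the saddle point; the 68 steps of its class computed alike show a median of 53%, eight of ten between 50% and 55%: this step lies at the lower edge of that span, within a point of its end. These steps split at their median reaction energy, +9.2 kcal/mol: the less uphill half has its saddle points at a median of 52%, the other half at 54%: 2 points apart, the less uphill half the less far along, but step by step the tie is weak (a correlation of +0.36 between reaction energy and progress; under +0.50): in this class the two halves do not part clearly; this step is of the less uphill half. Three classes, computed alike and ordered by their median reaction energies, each with that median and, behind it, the median of how far the bonds have come at its saddle points: a gas-phase shift of a hydrogen from oxygen to silicon within the Lewis adduct of a silylene with a single water or alcohol molecule, the second half of the insertion into the O-H bond, 39 steps: -55.9 kcal/mol, 60%; a hetero-Diels-Alder reaction of a diene with a heterodienophile, 616 steps: -15.4 kcal/mol, 43%; this step's class, 68 steps: +9.2 kcal/mol, 53%. In this step's class the bonds have come within 3 points of the class's median in eight of ten or more of the steps: so much to allow for on a next step of the class.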